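`C/C(C1CCC1)=[C:3]1/[CH2:2][C:5](=O)[O:9]1`

Notes to self: one saddle point, many numbers. The reactant is a four-membered lactone ring with an exocyclic double bond. C3 carries that double bond, and its far carbon bears a methyl group and a cyclobutyl group. C2 is a bare methylene between C3 and C5. C5 is the carbonyl carbon, and O9 links it back to C3.

As drawn: `C/C(C1CCC1)=[C:3]1/[CH2:2][C:5](=O)[O:9]1>>CC(C1CCC1)=[C:3]=[O:9].O=[C:5]=[CH2:2]`.

C2-C3 breaks and C5-O9 breaks. C2-C5 rises to a double bond, and O9-C3 rises to a double bond.

The step drawn here, read from left to right, is a [2+2] cycloreversion of a 4-alkylidene beta-lactone to two ketenes.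

From the structures one would expect the step to run uphill, with two ring bonds traded for two cumulated double bonds. The forecaster judged ketenes to be high-energy species, and it thought the methyl and cyclobutyl groups would stabilize the substituted one somewhat. The forecaster expected the barrier to pay for two lost bonds while the new double bonds were only partly formed. It reasoned that the barrier should lie above the products.

For what comes next, barriers are counted from the reactant at its lowest located minimum; unless something else is named they are given in electronic energy, in the gas phase, at ωB97M-V/def2-TZVP//B3LYP-D3(BJ)/def2-SVP.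

Reaching the saddle point takes a 54.1 kcal/mol barrier in electronic energy above the reactant at its lowest located minimum at ωB97M-V/def2-TZVP//B3LYP-D3(BJ)/def2-SVP in the gas phase.

The blind forecast of 44.0 kcal/mol for the barrier in electronic energy above the reactant at its lowest located minimum at ωB97M-V/def2-TZVP//B3LYP-D3(BJ)/def2-SVP in the gas phase was 10.1 kcal/mol too low.

Now the kind of energy. Zero-point energy is the vibrational energy a molecule keeps even at absolute zero. With that term the climb comes to a 51.1 kcal/mol barrier in electronic energy with zero-point energy above the reactant at its lowest located minimum at ωB97M-V/def2-TZVP//B3LYP-D3(BJ)/def2-SVP in the gas phase. Enthalpy gives a 51.5 kcal/mol barrier in enthalpy above the reactant at its lowest located minimum at ωB97M-V/def2-TZVP//B3LYP-D3(BJ)/def2-SVP in the gas phase. Free energy gives a 50.6 kcal/mol barrier in free energy (harmonic, 1 atm) above the reactant at its lowest located minimum at ωB97M-V/def2-TZVP//B3LYP-D3(BJ)/def2-SVP in the gas phase. The treatment of the low modes brings a 50.8 kcal/mol barrier in free energy (low modes after Grimme, 1 atm) above the reactant at its lowest located minimum at ωB97M-V/def2-TZVP//B3LYP-D3(BJ)/def2-SVP in the gas phase. Moving the standard state gives a 50.6 kcal/mol barrier in free energy (harmonic, 1 M) above the reactant at its lowest located minimum at ωB97M-V/def2-TZVP//B3LYP-D3(BJ)/def2-SVP in the gas phase.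

Next, the level of theory. Keeping the structures of the saddle point and of the minima on both sides as B3LYP-D3(BJ)/def2-SVP gave them, the barrier in electronic energy above the reactant at its lowest located minimum in the gas phase is 51.5 kcal/mol at B3LYP-D3(BJ)/def2-SVP, 53.4 kcal/mol at B3LYP/6-31G(d), 56.0 kcal/mol at PBE0-D3(BJ)/def2-SVP, 53.5 kcal/mol at ωB97X-D/6-311+G(d,p) and 54.1 kcal/mol at ωB97M-V/def2-TZVP.

Continuum solvent comes last. Going from the gas phase to a conductor-like polarizable continuum model of toluene at B3LYP-D3(BJ)/def2-SVP, in electronic energy, lowers the barrier, counted from the reactant at its lowest located minimum, by 2.6 kcal/mol, and going from the gas phase to a conductor-like polarizable continuum model of acetonitrile at B3LYP-D3(BJ)/def2-SVP, in electronic energy, lowers the barrier, counted from the reactant at its lowest located minimum, by 5.1 kcal/mol.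

So where does the step lead? The path ends on a reaction energy in electronic energy between the minima at the two ends of the path at ωB97M-V/def2-TZVP//B3LYP-D3(BJ)/def2-SVP in the gas phase that comes to 26.8 kcal/mol. Full separation brings a reaction energy in electronic energy between the separate, relaxed molecules of the two sides at ωB97M-V/def2-TZVP//B3LYP-D3(BJ)/def2-SVP in the gas phase that comes to 30.8 kcal/mol.

The blind forecast of 22.0 kcal/mol for the reaction energy in electronic energy between the separate, relaxed molecules of the two sides at ωB97M-V/def2-TZVP//B3LYP-D3(BJ)/def2-SVP in the gas phase was 8.8 kcal/mol too low.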